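Start with the bonds that have to be made in `O=c1o[cH:1][cH:2][cH:8][cH:4]1.c1cc([CH:5]=[CH2:9])cs1>>O=C1O[C@@H:1]2[CH:2]=[CH:8][C@H:4]1[C@@H:5](c1ccsc1)[CH2:9]2`: C4-C5 and C1-C9 form, and the drawing shows no bond breaking outright. The step drawn here, read from left to right, is a Diels-Alder reaction of a 2-pyrone with an alkene. Now read the rest of the change off the drawing. In the ring of `O=c1[cH:4][cH:8][cH:2][cH:1]o1`, C8-C2 rises to a double bond, C4-C8 drops to a single bond and C2-C1 drops to a single bond. In `[CH2:9]=[CH:5]c1ccsc1`, C5-C9 drops to a single bond.

So you have one saddle point to think about, and the question for today is what you mean by its barrier. How high is it? Above what do you measure it? And how much of the answer depends on the method you pick?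

Fix the convention: the level is ωB97M-V/def2-TZVP//B3LYP-D3(BJ)/def2-SVP in the gas phase and the energies are given in electronic energy, unless something else is named; a barrier is counted from the separated molecules. On that footing the step has a barrier in electronic energy above the separated molecules at ωB97M-V/def2-TZVP//B3LYP-D3(BJ)/def2-SVP in the gas phase that comes to 19.1 kcal/mol.

Now the zero. Can you count from anywhere else? You can: the two molecules also form a complex, and that minimum at the reactant end of the path is a starting point of its own. The same saddle point carries a barrier in electronic energy above the complex of the two partners at ωB97M-V/def2-TZVP//B3LYP-D3(BJ)/def2-SVP in the gas phase that comes to 24.9 kcal/mol. How far apart do the two zeros lie at the geometry's own level? Counted from the complex of the two partners the barrier in electronic energy at B3LYP-D3(BJ)/def2-SVP in the gas phase is 7.3 kcal/mol higher than counted from the separated molecules. One caution: in a basis of this size each partner borrows the other's basis functions once the two are close, which lowers the complex and the transition state by a few kcal/mol against the separated molecules (basis-set superposition).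

Now leave the zero alone and turn to the method. What do the same structures give with other functionals and basis sets? One set of structures, the saddle point and the minima on both sides as optimised at B3LYP-D3(BJ)/def2-SVP, gives a barrier in electronic energy above the separated molecules in the gas phase of 14.7 kcal/mol at B3LYP-D3(BJ)/def2-SVP, 18.1 kcal/mol at B3LYP-D3(BJ)/def2-TZVP, 16.6 kcal/mol at M06-2X/6-311+G(d,p), 11.7 kcal/mol at PBE0-D3(BJ)/def2-SVP and 19.1 kcal/mol at ωB97M-V/def2-TZVP. How far does each of these sit from the geometry's own level? Keep the functional and change the basis set, and with B3LYP-D3(BJ)/def2-SVP as the reference, B3LYP-D3(BJ)/def2-TZVP//B3LYP-D3(BJ)/def2-SVP gives a barrier, counted from the separated molecules, that is 3.4 kcal/mol higher, in electronic energy in the gas phase. Turn to another functional and basis set, and with B3LYP-D3(BJ)/def2-SVP as the reference, M06-2X/6-311+G(d,p)//B3LYP-D3(BJ)/def2-SVP gives a barrier, counted from the separated molecules, that is 1.9 kcal/mol higher, in electronic energy in the gas phase. Keep the basis set and change the functional, and with B3LYP-D3(BJ)/def2-SVP as the reference, PBE0-D3(BJ)/def2-SVP//B3LYP-D3(BJ)/def2-SVP gives a barrier, counted from the separated molecules, that is 3.0 kcal/mol lower, in electronic energy in the gas phase.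

Last, the medium. What does a continuum around the molecules do to the barrier? Going from the gas phase to a conductor-like polarizable continuum model of acetonitrile at B3LYP-D3(BJ)/def2-SVP, in electronic energy, moves the barrier, counted from the separated molecules, by 0.1 kcal/mol, which counts as about the same, and going from the gas phase to the SMD (solvation model based on density) continuum model of acetonitrile at B3LYP-D3(BJ)/def2-SVP, in electronic energy, moves the barrier, counted from the separated molecules, by 0.2 kcal/mol, which counts as about the same. The other solvent comes next: going from the gas phase to a conductor-like polarizable continuum model of toluene at B3LYP-D3(BJ)/def2-SVP, in electronic energy, moves the barrier, counted from the separated molecules, by 0.1 kcal/mol, which counts as about the same, and going from the gas phase to the SMD (solvation model based on density) continuum model of toluene at B3LYP-D3(BJ)/def2-SVP, in electronic energy, moves the barrier, counted from the separated molecules, by 0.2 kcal/mol, which counts as about the same.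

Where does the path lead, then? The path ends with a reaction energy in electronic energy between the minima at the two ends of the path at B3LYP-D3(BJ)/def2-SVP in the gas phase that comes to -15.6 kcal/mol. The step shows a reaction energy in electronic energy between the minima at the two ends of the path at ωB97M-V/def2-TZVP//B3LYP-D3(BJ)/def2-SVP in the gas phase that comes to -22.8 kcal/mol.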